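Question: how does `CC1(N)NC1O` add to `C=N` to give `[H]/N=C(\C)NC(O)NC`, where on the path does the transition state lie, and how high is the barrier?

Start with the groups on the reacting atoms. In `C[C:9]1([NH2:4])N[CH:2]1O` the ring has three members: C9, C2 and an unlabelled nitrogen that joins them. C9 carries a methyl group and the amino nitrogen N4, on which H4 sits. C2 carries a hydroxyl group. The second molecule, `[NH:8]=[CH2:3]`, is an imine with N8 doubly bonded to the methylene carbon C3. In the product, `[H]/[N:4]=[C:9](\C)N[CH:2](O)[NH:8][CH3:3]`, the small ring is gone.

Now the bonds that change as drawn. C3-H4 forms and C2-N8 forms. N4-H4 breaks and C2-C9 breaks. Between N4 and C9 the product is drawn with a double bond, and between C3 and N8 with a single one. The reacting atoms H4, N4, C9, C2, N8 and C3 close a ring of six atoms at the transition state.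

What would one expect from the structures alone? The forecaster reasoned that C2 could bear the stretching of its ring bond, since oxygen and nitrogen sit on it. It thought that C9 would be equally at ease between its two nitrogens. The attack of N8 on C2 was therefore expected to go ahead of the hydrogen shift. The forecaster argued that C3 would pull H4 off N4 only once the heavy atoms had reorganised, so that the path should run in two stages. With heavy atoms moving before the hydrogen, the saddle point was expected to be central. The forecaster thought that the opening of the small ring and the conjugation of the new amidine unit would make the climb cheaper than that of an analogue lacking such a ring.

Now follow the path from the reactant end. Two conventions come in here: the level is B3LYP-D3(BJ)/def2-SVP in the gas phase and the energies are given in electronic energy, unless something else is named; a barrier is counted from the complex of the two partners, and bond orders are Wiberg bond orders in the IAO basis. The thing to look at near the start is where H4 stands between N4 and C3, and how N8 stands to C2: at 2% of the stretch of the path in which the bonds change the electronic energy at B3LYP-D3(BJ)/def2-SVP in the gas phase is 32.7 kcal/mol above the complex of the two partners, with C3-H4 at 1.82 Å (bond order 0.06), C2-N8 at 2.46 Å (0.04), N4-H4 at 1.03 Å (0.85), C2-C9 at 1.66 Å (0.83).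

Next, look at the same four bonds at the top of the profile. The transition state lies at 28% of the stretch of the path in which the bonds change. There, at 28% of the stretch of the path in which the bonds change the electronic energy at B3LYP-D3(BJ)/def2-SVP in the gas phase is 63.5 kcal/mol above the complex of the two partners, with C3-H4 at 1.28 Å (bond order 0.56), C2-N8 at 2.41 Å (0.28), N4-H4 at 1.45 Å (0.34), C2-C9 at 1.87 Å (0.46).

On the character of this saddle point, the blind forecast that the transition state would be central holds: judged by how far the bond changes have come, the transition state is central.

Do the two new bonds change one after the other? In the calculation, along the path C2-N8 lags behind C3-H4. For the pair that was set against each other, the blind forecast that C2-N8 would change before N4-H4 along the path has the numbers leaning against it: at the transition state they put N4-H4 ahead, though not by enough on every measure for a firm call. The forecast that the path would run in two stages does not hold: the path has a single stage.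

How high is the climb? The path's own level yields a barrier in electronic energy above the complex of the two partners at B3LYP-D3(BJ)/def2-SVP in the gas phase that comes to 63.5 kcal/mol. A single-point energy on the same geometries gives a barrier in electronic energy above the complex of the two partners at ωB97M-V/def2-TZVP//B3LYP-D3(BJ)/def2-SVP in the gas phase that comes to 72.6 kcal/mol. As to the height, the blind forecast of 28.0 kcal/mol for the barrier in electronic energy above the complex of the two partners at B3LYP-D3(BJ)/def2-SVP in the gas phase came out 35.5 kcal/mol too low.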